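Let us stay with the drawing for a moment before anything moves. The alcohol `[OH:9][CH2:5]C1CC1` has a three-membered ring. In it, C5 carries O9, O9 carries H9, and C5 also carries H5. The other molecule, `C[CH:7]=[O:3]`, has a methyl group on C7, and C7 is doubly bonded to O3.

We write the whole step out: `C1CC1[CH2:5][OH:9].C[CH:7]=[O:3]>>C1CC1[CH:5]=[O:9].C[CH2:7][OH:3]`.

The step drawn here, read from left to right, is an uncatalysed transfer of two hydrogens from an alcohol to a carbonyl group.

Reading the labels across the arrow, H5 leaves C5 for C7, and H9 leaves O9 for O3. So two bonds break, H5-C5 and O9-H9, and two form, H5-C7 and H9-O3. C5-O9 rises to a double bond, and C7-O3 drops to a single bond. The ring stands on C5, the methyl group stands on C7, and the drawing leaves both of them as they were.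

Now the questions for the board. How high is the saddle point between these two ends? How much does that number move when we change the way we compute it? Does a surrounding medium move it? And where does the step end up?

One saddle point can carry several numbers, all correct. Here, energies are given in electronic energy at ωB97M-V/def2-TZVP//B3LYP-D3(BJ)/def2-SVP in the gas phase, unless something else is named, and a barrier is counted from the separated molecules. For our step the calculation finds a barrier of 28.9 kcal/mol in electronic energy above the separated molecules at ωB97M-V/def2-TZVP//B3LYP-D3(BJ)/def2-SVP in the gas phase.

That is one number. Let us keep the structures where they are and change only the level of theory. Set side by side, on the geometries optimised at B3LYP-D3(BJ)/def2-SVP, the saddle point's and those of the minima on both sides, the barrier in electronic energy above the separated molecules in the gas phase comes to 20.2 kcal/mol at B3LYP-D3(BJ)/def2-SVP, 27.3 kcal/mol at B3LYP/6-31G(d), 28.0 kcal/mol at M06-2X/6-311+G(d,p), 18.0 kcal/mol at PBE0-D3(BJ)/def2-SVP and 28.9 kcal/mol at ωB97M-V/def2-TZVP.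

Now we take the levels one at a time against the level of the geometry itself. Starting along the board, set against B3LYP-D3(BJ)/def2-SVP, B3LYP/6-31G(d)//B3LYP-D3(BJ)/def2-SVP raises the barrier, counted from the separated molecules, by 7.1 kcal/mol, both in electronic energy in the gas phase. Next, set against B3LYP-D3(BJ)/def2-SVP, M06-2X/6-311+G(d,p)//B3LYP-D3(BJ)/def2-SVP raises the barrier, counted from the separated molecules, by 7.8 kcal/mol, both in electronic energy in the gas phase. And beside those two, set against B3LYP-D3(BJ)/def2-SVP, PBE0-D3(BJ)/def2-SVP//B3LYP-D3(BJ)/def2-SVP lowers the barrier, counted from the separated molecules, by 2.2 kcal/mol, both in electronic energy in the gas phase.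

Our question about the medium comes last, and we ask it of the same saddle point. In the calculation, going from the gas phase to a conductor-like polarizable continuum model of acetonitrile at B3LYP-D3(BJ)/def2-SVP, in electronic energy, raises the barrier, counted from the separated molecules, by 1.5 kcal/mol. Beside that line we write the second continuum treatment of the same solvent: going from the gas phase to the SMD (solvation model based on density) continuum model of acetonitrile at B3LYP-D3(BJ)/def2-SVP, in electronic energy, moves the barrier, counted from the separated molecules, by 0.7 kcal/mol, which counts as about the same. Turning to the other solvent, going from the gas phase to a conductor-like polarizable continuum model of toluene at B3LYP-D3(BJ)/def2-SVP, in electronic energy, moves the barrier, counted from the separated molecules, by 0.9 kcal/mol, which counts as about the same. The line under it completes the board: going from the gas phase to the SMD (solvation model based on density) continuum model of toluene at B3LYP-D3(BJ)/def2-SVP, in electronic energy, moves the barrier, counted from the separated molecules, by 0.5 kcal/mol, which counts as about the same.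

That leaves the end of the path. The step closes on a -2.9 kcal/mol reaction energy in electronic energy between the minima at the two ends of the path at ωB97M-V/def2-TZVP//B3LYP-D3(BJ)/def2-SVP in the gas phase. The same path carries a -3.6 kcal/mol reaction energy in electronic energy between the minima at the two ends of the path at B3LYP-D3(BJ)/def2-SVP in the gas phase.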